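The bonds that have to be made and broken carry their atom labels in the reaction `C=[C-:8][N+:4]([C:2](=C)C)=[C:6](C)C>>C=[C:8]([C:2](=C)C)[N:4]=[C:6](C)C`. Sorted by what happens to the bonds, this step stands with steps that start from one molecule, from a public data set, recomputed alike, in which likewise a carbon-carbon bond forms and a carbon-nitrogen bond breaks. In the steps of one class the same bonds change and the same ones share an atom; the members have at most 10 non-hydrogen atoms. C8-C2 is the bond to be made and C2-N4 the bond to be broken; both end at C2, the atom that changes partners. The reactant is one neutral open-chain molecule with two opposite formal charges on adjacent atoms. N4 bears the positive charge and has three partners: C6 through a double bond, and C2 and C8 through single bonds. C8 bears the negative charge, and its one other partner is a methylene end, joined by a double bond. C2 carries a methylene end on its double bond and a methyl group. C6 carries two methyl groups. In the product C2 is bonded to C8 and the formal charges are gone. The new carbon-carbon bond links two alkene carbons into a conjugated diene chain of four carbons, in which C8 and C2 each bear a methylene end. C8 also holds N4, and N4, now neutral, has C8 and C6 as its two neighbours. Counted from the minimum at the reactant end of the path: electronic energies, gas phase, geometries from B3LYP-D3(BJ)/def2-SVP throughout. 28.3 kcal/mol at B3LYP-D3(BJ)/def2-SVP, 32.9 kcal/mol at ωB97M-V/def2-TZVP: this step's barrier moves by +4.6 kcal/mol between the two. Of its class 155 steps are computed alike: for them that move has a median of +0.3 kcal/mol, and eight of ten lie between -5.1 kcal/mol and +6.3 kcal/mol: this step lies inside that span. A small median move, +0.3 kcal/mol: the allowance is what to mind; take the barrier at B3LYP-D3(BJ)/def2-SVP of a next step computed alike and add the median of its class; the barrier at ωB97M-V/def2-TZVP should lie within 6.0 kcal/mol of that: in the class itself that held for eight of ten or more of the steps. If nothing is added, this step's barrier at B3LYP-D3(BJ)/def2-SVP is 4.6 kcal/mol off the one at ωB97M-V/def2-TZVP; the sum with the median, 28.6 kcal/mol, is 4.3 kcal/mol off, within the allowance. This step is itself among the 155 steps counted.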